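What lay before the forecaster was a pair of drawn structures, the list of bonds that change, and the question to be answered; no energy, no length and no bond order from the calculation was available to it. The reaction is `Fc1ccccc1[C:6]#[N+:8][O-:9].C[C:7](C)=[CH2:2]>>C[C:7]1(C)[O:9][N:8]=[C:6](c2ccccc2F)[CH2:2]1`. For naming, partner A is `[O-:9][N+:8]#[C:6]c1ccccc1F`, which bears C6, N8 and O9, and partner B is `[CH2:2]=[C:7](C)C`, which bears C2 and C7. As drawn, C6 carries the fluorinated aryl ring and is joined through N8 to the formally negative O9. C2 is the methylene end of the alkene, and C7 carries the two methyl groups. C6-C2 forms and O9-C7 forms, so a five-membered ring closes in the product `CC1(C)CC(c2ccccc2F)=NO1`.

The forecaster reasoned that the linear three-atom unit of the first molecule must bend toward the alkene, and that this bending should be the main cost of the climb. It thought that the two methyl groups would raise the highest occupied orbital of the alkene and so would ease the approach. The aryl group was thought to stabilise the starting molecule somewhat. The forecaster assumed a weakly bound complex as the starting point, and it expected the barrier to follow from these considerations. As to geometry, the forecaster argued that the methylene end would be open to attack and that the carbon terminus would be the more reactive one. The oxygen, it reasoned, would have to reach the carbon bearing both methyl groups. The forecaster therefore expected the new carbon-carbon contact to be the shorter of the two at the saddle point. It pictured both contacts as still long, with the alkene and the three-atom unit only partly deformed, and it expected an early transition state for a ring closure that should release energy.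

Turning to the optimised saddle point, the reacting atoms form a ring of five atoms, and the structure has a single imaginary frequency of 396i cm-1. The geometry comes first. The carbon-carbon contact appears as C6-C2 measuring 2.22 Å at the transition state, to be set beside C6-C2 measuring 1.51 Å at the product end of the path. The blind forecast of 2.20 Å for C6-C2 at the transition state came out 0.02 Å too short, which counts as a hit. The carbon-oxygen contact is found as O9-C7 measuring 2.41 Å, and the same bond ends as O9-C7 measuring 1.47 Å at the product end of the path. On this second distance, the blind forecast of 2.50 Å for O9-C7 at the transition state came out 0.09 Å too long, which counts as a hit.

The energies need a convention: barriers are counted from the complex of the two partners; unless something else is named they are given in electronic energy, in the gas phase, at ωB97X-D/def2-TZVP//B3LYP-D3(BJ)/def2-SVP. The cost of deformation can be split between the two molecules, and the electronic distortion energy of partner B at B3LYP-D3(BJ)/def2-SVP in the gas phase, 4.6 kcal/mol, is smaller than that of partner A, 18.0 kcal/mol. Against this stands an electronic interaction energy of -13.9 kcal/mol between the two distorted partners at the transition state at B3LYP-D3(BJ)/def2-SVP in the gas phase. The calculation also gives a barrier in electronic energy above the separated molecules at B3LYP-D3(BJ)/def2-SVP in the gas phase that comes to 8.6 kcal/mol. The quantity that was asked for is a barrier in electronic energy above the complex of the two partners at ωB97X-D/def2-TZVP//B3LYP-D3(BJ)/def2-SVP in the gas phase that comes to 19.7 kcal/mol. Here the blind forecast of 12.5 kcal/mol for the barrier in electronic energy above the complex of the two partners at ωB97X-D/def2-TZVP//B3LYP-D3(BJ)/def2-SVP in the gas phase came out 7.2 kcal/mol too low. The ring closure itself is computed with a reaction energy of -41.2 kcal/mol in electronic energy between the minima at the two ends of the path at ωB97X-D/def2-TZVP//B3LYP-D3(BJ)/def2-SVP in the gas phase.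

There remains the question of where on the path the saddle point lies. A definition is needed for it: by bond order is meant the Wiberg bond order in the IAO basis, by charge the IAO charge, at B3LYP-D3(BJ)/def2-SVP. For the two new bonds, C6-C2 has made 30% of its change in bond order at the transition state, and O9-C7 has made 20% of its change in bond order. Put as one figure, on average the two forming bonds stand at 25% of their change in bond order. The alkene bond retains a bond order of 1.62 for C2-C7. With regard to position, the blind forecast that the transition state would be early holds: the saddle point is early.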